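Question: in the step `[CH:9]#[N+:7][S-:4].CC(C)[C:3]1=[CH:2]CCC1>>CC(C)[C@@:3]12CCC[C@@H:2]1[S:4][N:7]=[CH:9]2`, which bonds are new on the product side, which are gone, and what does the calculation give for this step and for a further step of its class?

Answer: C9 carries one hydrogen and is triply bonded to N7. N7 bears a formal positive charge and is bonded to S4, which bears a formal negative charge. In the alkene, C3 carries an isopropyl group and a ring methylene, while its double-bond partner C2 carries one hydrogen and a ring methylene. The step drawn here, read from left to right, is a 1,3-dipolar cycloaddition of a nitrile sulfide to an alkene.

The nitrile sulfide is a chain of three heavy atoms, and the alkene is a cyclopentene with one isopropyl substituent. On the right stands one neutral molecule, `CC(C)[C@:3]12[CH:9]=[N:7][S:4][C@H:2]1CCC2`, built of two five-membered rings that share one edge. The shared edge is C3-C2. C9-C3 is a new bond, and S4-C2 is a new bond. C9-N7 drops to a double bond, and C3-C2 drops to a single bond. The new ring runs through C3, C9, N7, S4 and C2. The formal charges on N7 and S4 are gone from the product. There, C3 carries the isopropyl group, C9, C2 and a ring methylene, and C2 carries S4, C3, a ring methylene and one hydrogen. C3 and C2 are both drawn as stereocentres.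

By reaction energy is meant the difference between the separate, relaxed molecules of the two sides; one set of geometries, optimised at B3LYP-D3(BJ)/def2-SVP, serves both levels; the energies are electronic, in the gas phase. At M06-2X/def2-TZVP this step's reaction energy is -49.1 kcal/mol; at ωB97M-V/def2-TZVP it is -54.5 kcal/mol: the reaction energy shifts by -5.4 kcal/mol. Over 792 counted steps of this class, the same change of level shifts the reaction energy by -6.0 kcal/mol in the median, by -6.6 kcal/mol to -5.3 kcal/mol in eight of ten; among those counted, this step lies inside that span. With a further step of this class in hand, take 6.0 kcal/mol off its reaction energy at M06-2X/def2-TZVP to estimate the one at ωB97M-V/def2-TZVP; the margin is 0.7 kcal/mol (how far the span above reaches from its median); what the margin covers is the shift's spread among the counted steps, not the error of either level. This step by the rule: -49.1 kcal/mol less 6.0 kcal/mol comes to -55.1 kcal/mol, against -54.5 kcal/mol at ωB97M-V/def2-TZVP; the difference, 0.6 kcal/mol, is inside the margin.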